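Student: how does this open chain close into a ring, and how high is the climb, `C[C:5]#[N+:4][CH-:7]/[C:3](C1CC1)=[N:6]/C>>C[c:5]1[n:4][cH:7][c:3](C2CC2)[n:6]1C`?

Tutor: Start with the groups on the atoms that react. C5 carries a methyl group and is joined by a triple bond to N4, which bears the positive charge. N4 is joined to C7, a carbon with one hydrogen and the negative charge. C7 is joined to C3, which carries the cyclopropyl group and a double bond to N6, and N6 carries another methyl group.

The step drawn here, read from left to right, is a ring closure of a C-imidoyl nitrile ylide to an imidazole.

The bond drawn as new is C5-N6. The product `C[c:5]1[n:4][cH:7][c:3](C2CC2)[n:6]1C` has a five-membered ring. C5-N4 is drawn as a triple bond in the open chain, C3-N6 as a double bond and C7-C3 as a single bond, and all three end up as ring bonds.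

That leaves some open questions. How close have C5 and N6 come at the saddle point? The optimised structure there has C5-N6 measuring 2.64 Å at the transition state, and the finished ring has C5-N6 measuring 1.38 Å at the product end of the path.

To follow the bonding, note that bond orders are Wiberg bond orders in the IAO basis and charges are IAO charges, at B3LYP-D3(BJ)/def2-SVP. How far has the new bond come? C5-N6 stands at 7% of its change in bond order at the transition state, and the saddle point has C5-N6 with a bond order of 0.16. The three bonds of the old chain stand as C5-N4 with a bond order of 2.07, C7-C3 with a bond order of 1.13 and C3-N6 with a bond order of 1.71. The transition state is early.

Does charge shift on the two atoms that meet? The open chain has a charge of 0.03 e on C5 at the reactant end of the path, and the saddle point has a charge of 0.07 e on C5 at the transition state. For the other end, the open chain has a charge of -0.34 e on N6 at the reactant end of the path, and the saddle point has a charge of -0.34 e on N6 at the transition state.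

Now your question about the climb. Here energies are given in electronic energy at ωB97M-V/def2-TZVP//B3LYP-D3(BJ)/def2-SVP in the gas phase, unless something else is named, and a barrier is counted from the minimum at the reactant end of the path. The calculation gives a barrier of 0.9 kcal/mol in electronic energy above the minimum at the reactant end of the path at ωB97M-V/def2-TZVP//B3LYP-D3(BJ)/def2-SVP in the gas phase.

What does a continuum solvent model do to this climb? Going from the gas phase to the SMD (solvation model based on density) continuum model of acetonitrile at B3LYP-D3(BJ)/def2-SVP, in electronic energy, moves the barrier, counted from the reactant at its lowest located minimum, by 0.4 kcal/mol, which counts as about the same.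

And where does the step end? The closed ring comes with a reaction energy in electronic energy between the minima at the two ends of the path at ωB97M-V/def2-TZVP//B3LYP-D3(BJ)/def2-SVP in the gas phase that comes to -69.5 kcal/mol.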